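In the nitrone `C/[N+:2]([O-:8])=[CH:1]/c1ccccc1F`, the reacting carbon C1 carries one hydrogen and a phenyl ring with a fluorine ortho to the point of attachment. C1 is double-bonded to N2, which carries a methyl group and a formal positive charge, and N2 is joined to O8, which carries a formal negative charge. The reacting unit of this molecule therefore has carbon at one terminus and oxygen at the other. The partner `FC[C:5]#[CH:7]` is a terminal alkyne. Its triple bond joins C5, which bears the fluoromethyl group, to C7, which bears only hydrogen. Both molecules have two different ends, and the pair can meet in two ways.

One way is the substituted carbon at carbon path, `C/[N+:2]([O-:8])=[CH:1]/c1ccccc1F.FC[C:5]#[CH:7]>>C[N:2]1[O:8][CH:7]=[C:5](CF)[C@H:1]1c1ccccc1F`: C1-C5 forms and O8-C7 forms. The other way is the substituted carbon at oxygen path, `C/[N+:2]([O-:8])=[CH:1]/c1ccccc1F.FC[C:5]#[CH:7]>>C[N:2]1[O:8][C:5](CF)=[CH:7][C@@H:1]1c1ccccc1F`: C1-C7 forms and O8-C5 forms. Either way the product holds a five-membered ring in which N2 and O8 are neighbours, C1-N2 drops to a single bond and C5-C7 drops to a double bond. In `C[N:2]1[O:8][CH:7]=[C:5](CF)[C@H:1]1c1ccccc1F` the fluoromethyl group is on the ring carbon bonded to C1, and in `C[N:2]1[O:8][C:5](CF)=[CH:7][C@@H:1]1c1ccccc1F` it is on the ring carbon bonded to O8.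

The forecaster reasoned that the fluoromethyl group would do little to polarize the triple bond and would act mainly through its size at C5. The forecaster thought that C1 would have the larger orbital coefficient at the nitrone end, in the frontier orbital that should matter here. The terminal carbon C7 was thought to be the least encumbered reacting atom, and it should carry the larger coefficient in the orbital that the nitrone attacks. The forecaster argued that C1 should pair with C7 and that C5 should pair with O8, a small atom that could accept a substituted neighbour. Joining C1 to C5 would bring the fluoromethyl group and the fluorinated ring into close contact, and the forecaster reasoned that this would add a penalty to the barrier. The forecaster expected that the substituted carbon at oxygen path would have the lower barrier. The forecaster guessed a definite size for the gap between the two barriers as well.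

What follows is electronic energy at ωB97M-V/def2-TZVP on geometries from B3LYP-D3(BJ)/def2-SVP in the gas phase, with each barrier counted from the separated molecules, wherever nothing else is named. The blind forecast that the substituted carbon at oxygen path would have the lower barrier holds: the barrier in electronic energy above the separated molecules at ωB97M-V/def2-TZVP//B3LYP-D3(BJ)/def2-SVP in the gas phase on the substituted carbon at oxygen path, 12.1 kcal/mol, is lower than that on the substituted carbon at carbon path, 13.2 kcal/mol. On the size of the gap, the blind forecast of 2.5 kcal/mol for the gap by which the substituted carbon at oxygen path would lie below the other, both barriers taken in electronic energy above the separated molecules at ωB97M-V/def2-TZVP//B3LYP-D3(BJ)/def2-SVP in the gas phase, came out 1.4 kcal/mol too large, which counts as a hit.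

At the transition state of each path the reacting atoms form a ring of five atoms. How far the forming bonds have come is the next question. Bond orders are Wiberg bond orders in the IAO basis, at B3LYP-D3(BJ)/def2-SVP. C1-C7 has made 37% of its change in bond order at the transition state of the substituted carbon at oxygen path, and O8-C5 has made 29% of its change in bond order. C1-C5 has made 30% of its change in bond order at the transition state of the substituted carbon at carbon path, and O8-C7 has made 35% of its change in bond order. For this second pair of bonds, at the transition state of the substituted carbon at carbon path, O8-C7 and C1-C5 are about equally far along. Placed along the reaction coordinate, the transition state is early in both paths. The two paths are about the same in the mean share of their change in bond order that the two forming bonds have made and the synchronicity, all at the transition state.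

Now the two barriers can be set side by side. The substituted carbon at oxygen path is favoured over the substituted carbon at carbon path, of the paths computed, and the barrier in electronic energy above the separated molecules at ωB97M-V/def2-TZVP//B3LYP-D3(BJ)/def2-SVP in the gas phase of the substituted carbon at carbon path lies 1.1 kcal/mol above that of the substituted carbon at oxygen path. Beyond the saddle points lie the two ring products. The reaction energy in electronic energy between the separate, relaxed molecules of the two sides at ωB97M-V/def2-TZVP//B3LYP-D3(BJ)/def2-SVP in the gas phase on the substituted carbon at oxygen path, -49.2 kcal/mol, and that on the substituted carbon at carbon path, -48.5 kcal/mol, are about the same. One further comparison takes the barriers at the level that supplied the geometries: the barrier in electronic energy above the separated molecules at B3LYP-D3(BJ)/def2-SVP in the gas phase on the substituted carbon at oxygen path, 8.3 kcal/mol, and that on the substituted carbon at carbon path, 8.9 kcal/mol, are about the same.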